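`Cl[C:9]([CH:7]=[CH2:2])=[CH2:8].CO/[CH:5]=[CH:1]/C=O`

Two bonds have to be made: C2-C5 forms between a methylene end of the diene and the alkene carbon that bears the methoxy group, and C8-C1 forms between the other methylene end and the alkene carbon that bears the aldehyde group. Nothing is cut outright. The three double bonds of the starting materials give way instead: C2-C7 drops to a single bond, C9-C8 drops to a single bond, and C5-C1 drops to a single bond. In the same step, C7-C9 rises to a double bond.

The diene is `[CH2:2]=[CH:7][C:9](=[CH2:8])Cl`, a chain of four carbons running C8, C9, C7, C2, with a methylene group at each end. Its chlorine sits on the inner carbon C9, right next to the methylene carbon C8, and the other inner carbon, C7, bears a hydrogen. The alkene partner is `CO/[CH:5]=[CH:1]/C=O`. C5 bears the methoxy group through its oxygen, C1 bears the aldehyde group, and the two groups stand on opposite sides of the double bond as drawn.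

At the transition state the reacting atoms form a ring of six atoms; the path is endo and the diene is s-cis.

The product is `CO[C@@H:5]1[CH2:2][CH:7]=[C:9](Cl)[CH2:8][C@H:1]1C=O`, a six-membered carbon ring that runs C5, C2, C7, C9, C8, C1 and back to C5. The chlorine stays on C9, now a ring alkene carbon. The methoxy group ends up on C5, between the ring methylene C2 and C1. The aldehyde group ends up on C1, between C5 and the ring methylene C8, with its carbonyl intact. The methoxy and aldehyde groups thus sit on neighbouring ring carbons, and both of these carbons are stereocentres in the product as drawn.

A card of this reaction's class is counted over 49 reactions that we have computed ourselves, each with a path that joins its two ends; each is, as drawn, a Diels-Alder reaction; all of them are computed here along the path that puts the dienophile's carbonyl, cyano or nitro group endo (under the diene, towards its two inner carbons) and places the carbon that bears it 1,3 to the diene's substituted carbon on the new ring, and pair a 2-substituted open-chain diene with an (E)-1,2-disubstituted alkene. The level is ωB97M-V/def2-TZVP//B3LYP-D3(BJ)/def2-SVP in the gas phase, the energies are electronic, and a barrier counts from the separated molecules. The card's median barrier is 19.3 kcal/mol, and eight of ten of its barriers lie between 15.5 kcal/mol and 25.4 kcal/mol. How far such an estimate carries, the members show: left out in turn and given the median of the others, they are missed by 3.1 kcal/mol on the mean; for 37% of them the estimate lies within two kcal/mol. Made without this reaction, the estimate is 19.3 kcal/mol. Calculated, the barrier is 25.4 kcal/mol. Against the card's middle eight tenths this barrier lies at the span's upper edge. The estimate missed by 6.1 kcal/mol, too low; that is larger than the card's mean error of 3.1 kcal/mol. At the saddle point, for C2-C5 the card's middle eight tenths run from 2.07 Å to 2.22 Å, the card's estimate is 2.15 Å, the calculated length 2.05 Å; for C8-C1 the card's middle eight tenths run from 2.24 Å to 2.47 Å, the card's estimate is 2.32 Å, the calculated length 2.35 Å. Judged by how far the bond changes have come, the transition state is early.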